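Which bonds change in `CC(=O)[N-:3][N+:6](C)=[CH2:9].C[C:7](C#N)=[CH2:8]>>CC(=O)[N:3]1[N:6](C)[CH2:9][C@@:7](C)(C#N)[CH2:8]1`, and what correction does its barrier carry?

In the azomethine imine `[CH2:9]=[N+:6](C)[N-:3]C(C)=O`, N3 carries an acetyl group and a formal negative charge, and its neighbour N6 carries a methyl group and a formal positive charge. N6 is doubly bonded to C9, a methylene end. In the alkene `[CH2:8]=[C:7](C)C#N`, C7 carries a methyl group and a cyano group and is doubly bonded to C8, another methylene end. As drawn, from left to right, this step is a 1,3-dipolar cycloaddition of an azomethine imine to an alkene.

N3 and C9 are the end atoms of the dipole, and N6 is its middle atom. Two bonds form: C9-C7 and N3-C8. C9-N6 drops to a single bond, and C7-C8 drops to a single bond. The transition state has the exo shape, with the cyano group as the reference group. In the product a new five-membered ring contains N3, N6, C9, C7 and C8, N3 and N6 are neutral, and C7 is a stereocentre that bears the methyl and cyano groups, C8 and C9.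

In this class two molecules meet at the saddle point; its barriers here are measured from the separated molecules, at B3LYP-D3(BJ)/def2-SVP, on that level's own geometries and harmonic frequencies, each gas ideal at 1 atm, 298.15 K. Zero-point energy, thermal enthalpy and entropy all change on the way up; the first two changes, and minus the temperature times the third, make the electronic barrier a free energy of activation. For this step the calculation gives 5.2 kcal/mol in electronic energy and 19.8 kcal/mol in free energy: its correction is +14.6 kcal/mol. By itself the entropy term is +13.7 kcal/mol: two molecules that moved freely are one unit at the saddle point, and that motion is now vibration. 101 steps of the class are counted: their median correction is +14.6 kcal/mol, and four of five run from +13.8 kcal/mol to +15.4 kcal/mol; this step's correction lies inside that range. For a further step of the class: its electronic barrier plus 14.6 kcal/mol, margin 0.8 kcal/mol: enough in at least four of five counted steps. 5.2 kcal/mol plus 14.6 kcal/mol makes 19.8 kcal/mol; computed: 19.8 kcal/mol; the gap, 0.0 kcal/mol, lies inside the margin.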